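`C/[CH:8]=[N:4]\[CH:9](N)[CH:3]=O`

C3-C8 has to be made and C9-C3 has to be broken in `C/[CH:8]=[N:4]\[CH:9](N)[CH:3]=O>>C[CH:8](/[N:4]=[CH:9]\N)[CH:3]=O`. A class here gathers steps in which the same bonds change; in this step a carbon-carbon bond forms, a carbon-carbon bond breaks, a carbon-nitrogen single bond becomes a double bond and a carbon-nitrogen double bond becomes a single bond; its fellow members are steps that start from one molecule, from two public data sets, recomputed here. For the class it counts which bonds change and which of them share an atom, nothing else in the molecule; no member has more than 10 non-hydrogen atoms.

The reactant is an open-chain imine. C8 is the imine carbon: it bears a methyl group and one hydrogen, and its double bond runs to N4. N4 has a single bond to C9. C9 is a saturated carbon bearing one hydrogen, an amino group, N4 and C3. C3 is the carbon of an aldehyde group, with one hydrogen and a double bond to oxygen, and it is tied to the rest of the chain through C9-C3. C8 and C9 are both bonded to N4, so the new partner for C3 lies across the nitrogen. At the saddle point the reacting atoms C3, C8, N4 and C9 make a ring of four atoms. The product is an amidine: C9-N4 rises to a double bond, C8-N4 drops to a single bond, and the new C3-C8 bond puts the aldehyde group on C8, which now bears the methyl group, one hydrogen, the aldehyde group and N4.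

Measured from the minimum at the reactant end of the path, the two barriers share one level, B3LYP-D3(BJ)/def2-SVP in the gas phase, which also gave geometries and harmonic frequencies; in this class one molecule passes through the saddle point. At absolute zero the vibrations still hold energy, the zero-point energy; its change up to the saddle point corrects the electronic barrier. This step's barrier goes from 56.8 kcal/mol in electronic energy to 54.9 kcal/mol with zero-point energy: by -1.9 kcal/mol. Counted over 139 of the class's steps, the correction has a median of -2.6 kcal/mol; the middle four fifths reach from -3.7 kcal/mol to -1.7 kcal/mol; the step told here lies inside that range. On a further step of the class take 2.6 kcal/mol off the electronic barrier and keep a margin of 1.1 kcal/mol: that held in at least four of five counted steps. Checked on this step itself: 54.2 kcal/mol from the rule, 54.9 kcal/mol from the calculation, a distance of 0.7 kcal/mol, inside the margin.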